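Which bonds change when this alkyne meets this sulfenic acid, and how high is the barrier of the step? In the alkyne `CC(=O)[C:3]#[CH:2]`, C3 carries an acetyl group and C2 a lone hydrogen, while in the acid `C[S:4][OH:6]`, S4 carries a methyl group and O6, and O6 carries H6. The product is drawn as `CC(=O)/[CH:3]=[CH:2]/[S@@:4](C)=[O:6]`. The step drawn here, read from left to right, is a syn addition of a sulfenic acid to an alkyne over five centres, giving the vinyl sulfoxide. O6-H6 breaks and C3-H6 forms, and C2-S4 forms in the same step. C3-C2, a triple bond in the alkyne, is drawn double in the product, and so is S4-O6, a single bond in the acid. New in the product are the former H6 on C3, beside the acetyl group, and S4 on C2, with acetyl and sulfur trans across the double bond; S4 bears O6 as a sulfoxide oxygen. Counted from the separated molecules: electronic energies, gas phase, geometries from B3LYP-D3(BJ)/def2-SVP throughout. At B3LYP-D3(BJ)/def2-SVP this step's barrier is 2.8 kcal/mol, at B3LYP-D3(BJ)/def2-TZVP 3.5 kcal/mol: a move by +0.7 kcal/mol. Computed alike, 338 steps of its class show a median move of +1.7 kcal/mol; between +1.2 kcal/mol and +2.8 kcal/mol fall eight of ten moves: this step lies under the lower end of that span. On a next step computed alike the B3LYP-D3(BJ)/def2-SVP barrier and the class's median together estimate the barrier that B3LYP-D3(BJ)/def2-TZVP would give, allowance 1.1 kcal/mol: in eight of ten cases or more a counted step stayed within the allowance. Left as they are, this step's two barriers are 0.7 kcal/mol apart; counting the median in, the sum is 4.5 kcal/mol, the distance 1.0 kcal/mol: within the allowance; on this step the median added makes the miss larger, not smaller; the allowance is the greater distance from the median to an end of the span, so a step past the end nearer the median may still lie within it. The 338 steps counted include this step.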